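The question: how high is the barrier of the step `N#C[C@@H:7]1[C:1](=O)[CH:9]=[C:4]1c1ccc(C(F)(F)F)cc1>>N#C/[CH:7]=[C:4](/c1ccc(C(F)(F)F)cc1)[CH:9]=[C:1]=O`, and which number does "the barrier" stand for? The reactant is a four-membered ring. In that ring C1 is the carbonyl carbon, and its neighbour C7 carries the cyano group and a hydrogen. C4, bonded to C7, carries an aryl group with a trifluoromethyl group on its far side. C9 carries a hydrogen and stands between C1 and C4, joined to C4 by the ring double bond.

The step drawn here, read from left to right, is an electrocyclic ring opening of a cyclobutenone to a vinylketene. C1-C7 breaks. C9-C4 drops to a single bond, C4-C7 rises to a double bond, and C1-C9 rises to a double bond.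

From the structures one would expect the barrier to be set by the cost of breaking a ring bond. The forecaster reasoned that developing conjugation in the transition structure would repay part of that cost. The cyano group on C7 was expected to bring the barrier down from that of the parent. Opening the ring should release energy, but a ketene was expected to cost energy of its own. The aryl group on C4 should conjugate with the new diene and lower the product energy. The forecaster concluded that the reaction energy would be slightly positive.

Now for the numbers. Energies are given in electronic energy at ωB97M-V/def2-TZVP//B3LYP-D3(BJ)/def2-SVP in the gas phase, unless something else is named, and a barrier is counted from the minimum at the reactant end of the path. The calculation finds a 24.1 kcal/mol barrier in electronic energy above the minimum at the reactant end of the path at ωB97M-V/def2-TZVP//B3LYP-D3(BJ)/def2-SVP in the gas phase. The blind forecast of 26.0 kcal/mol for the barrier in electronic energy above the minimum at the reactant end of the path at ωB97M-V/def2-TZVP//B3LYP-D3(BJ)/def2-SVP in the gas phase was 1.9 kcal/mol too high, which counts as a hit.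

The kinds of energy can now be taken in turn. Zero-point energy comes first, with a 22.6 kcal/mol barrier in electronic energy with zero-point energy above the minimum at the reactant end of the path at ωB97M-V/def2-TZVP//B3LYP-D3(BJ)/def2-SVP in the gas phase. Enthalpy follows, with a 22.6 kcal/mol barrier in enthalpy above the minimum at the reactant end of the path at ωB97M-V/def2-TZVP//B3LYP-D3(BJ)/def2-SVP in the gas phase. The harmonic treatment of free energy yields a 23.1 kcal/mol barrier in free energy (harmonic, 1 atm) above the minimum at the reactant end of the path at ωB97M-V/def2-TZVP//B3LYP-D3(BJ)/def2-SVP in the gas phase. Treating the low modes after Grimme yields a 22.8 kcal/mol barrier in free energy (low modes after Grimme, 1 atm) above the minimum at the reactant end of the path at ωB97M-V/def2-TZVP//B3LYP-D3(BJ)/def2-SVP in the gas phase.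

The standard state of a free energy for dissolved species is the reference concentration at which each species is taken to be present. On that footing the low-mode treatment yields a 22.8 kcal/mol barrier in free energy (low modes after Grimme, 1 M) above the minimum at the reactant end of the path at ωB97M-V/def2-TZVP//B3LYP-D3(BJ)/def2-SVP in the gas phase.

The method is the next thing to vary, and with the saddle point and the minima on both sides kept as optimised at B3LYP-D3(BJ)/def2-SVP, the barrier in electronic energy above the minimum at the reactant end of the path in the gas phase comes to 21.2 kcal/mol at B3LYP-D3(BJ)/def2-SVP, 24.2 kcal/mol at PBE0-D3(BJ)/def2-SVP, 25.1 kcal/mol at ωB97X-D/6-311+G(d,p), 24.7 kcal/mol at ωB97X-D/def2-TZVP and 24.1 kcal/mol at ωB97M-V/def2-TZVP. Against the level of the geometry, going from B3LYP-D3(BJ)/def2-SVP to PBE0-D3(BJ)/def2-SVP//B3LYP-D3(BJ)/def2-SVP, in electronic energy in the gas phase, raises the barrier, counted from the minimum at the reactant end of the path, by 3.0 kcal/mol.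

Continuum models of a solvent come last. Going from the gas phase to a conductor-like polarizable continuum model of toluene at B3LYP-D3(BJ)/def2-SVP, in electronic energy, moves the barrier, counted from the minimum at the reactant end of the path, by 0.0 kcal/mol, which counts as about the same, and going from the gas phase to a conductor-like polarizable continuum model of acetonitrile at B3LYP-D3(BJ)/def2-SVP, in electronic energy, moves the barrier, counted from the minimum at the reactant end of the path, by 0.1 kcal/mol, which counts as about the same.

That leaves the end of the path, the vinylketene. The step has a reaction energy in electronic energy between the minima at the two ends of the path at ωB97M-V/def2-TZVP//B3LYP-D3(BJ)/def2-SVP in the gas phase that comes to -3.7 kcal/mol. The blind forecast of 3.0 kcal/mol for the reaction energy in electronic energy between the minima at the two ends of the path at ωB97M-V/def2-TZVP//B3LYP-D3(BJ)/def2-SVP in the gas phase was 6.7 kcal/mol too high.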